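`N(C(=O)N(C[CH:5]=[CH2:2])c1ccc(c([c:3]1)OCC#CC)OC)[C@@H](C)c1ccccc1`

We put two bonds on the board, C2-C3 and C2-C5, in the reaction `N(C(=O)N(C[CH:5]=[CH2:2])c1ccc(c([c:3]1)OCC#CC)OC)[C@@H](C)c1ccccc1>>[c:3]12c(c(ccc2N(C[CH:5][CH2:2]1)C(=O)N[C@@H](C)c1ccccc1)OC)OCC#CC`. C2-C3 forms, and C2-C5 falls to a single bond. The drawing shows a closure of a six-membered ring by an aryl radical on an allyl group. Now let us read the neighbourhood. C3 is the radical carbon of the benzene ring, and it bears no hydrogen. On one side it has the ring carbon that carries the urea nitrogen; on the other, the ring carbon that carries the butynyl ether oxygen. That nitrogen also carries the allyl group, whose terminal carbon is C2 and whose inner carbon is C5. The new ring, as drawn in the product, runs through C3, C2, C5, the methylene carbon, the nitrogen and the ring carbon bearing that nitrogen. C5 is the radical carbon in the product.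

How far apart are C2 and C3 in the transition structure, and what has become of C2-C5? We set the pictures side by side. The reactant has C2-C5 at 1.32 Å at the start of the path. The computed saddle point shows C2-C3 measuring 2.31 Å in the transition state, with C2-C5 of length 1.35 Å in the transition structure. The product has C2-C3 at 1.51 Å at the end of the path, with C2-C5 measuring 1.49 Å at the path's end.

How high is the climb, and where does the step finish? Now to the energies: the measure is gas-phase electronic energy, from the path's first minimum. Behind the coordinates and energies stands a neural network potential named OrbMol v2. The computation returns a 5.4 kcal/mol barrier. For the step as a whole, we have a reaction energy of -37.6 kcal/mol from start to end of the path. The barrier comes from one initial conformer. The potential stands in for ωB97M-V/def2-TZVPD.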